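Question: how does a hydrogen molecule add across the carbonyl group of a five-membered cyclic ester when nothing catalyses it, what does the transition state look like, and how high is the barrier?

The forecaster thought at once of a four-centre transfer between the hydrogen molecule and the carbonyl group. It reasoned that the hydrogen molecule would have to be polarised. One hydrogen should go to the carbonyl carbon as a hydride, and the other should go to the carbonyl oxygen as a proton. The forecaster argued that such an addition of a sigma bond across a pi bond would be forbidden in the orbital sense. It reasoned further that a strong and nonpolar bond would have to be severed with no catalyst to help, so the barrier should be very high. The forecaster judged that the ring oxygen next to the carbonyl carbon would donate a lone pair into the carbonyl group and should make hydride attack less favourable than on an aldehyde or ketone. The quaternary carbon with its two methyl groups was thought to be weakly donating. The forecaster concluded that the barrier should lie somewhat above that of a simple carbonyl compound. For the geometry, it expected the bond between the two hydrogens to be stretched beyond its equilibrium length but not yet fully broken. The new bond from carbon to hydrogen was expected to be roughly midway in its formation. The forecaster inferred that breaking and forming would both be about equally far gone, so the transition state should be central.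

Now the structures as drawn. The whole step is `CC1(C)OCO[C:6]1=[O:8].[H][H]>>CC1(C)OCO[CH:6]1[OH:8]`. To fix the names, partner A is `[H][H]`, which bears Ha and Hb, and partner B is `CC1(C)OCO[C:6]1=[O:8]`, which bears C6 and O8. The lactone ring has five atoms, and the carbonyl carbon C6 stands between a ring oxygen and the carbon that bears the two methyl groups. C6-Ha forms, O8-Hb forms, Hb-Ha breaks, and C6-O8 drops to a single bond. At the saddle point the reacting atoms C6, O8, Hb and Ha make up a ring of four atoms, and the path runs in one stage.

The geometry of that ring comes next, beginning with the bond to carbon. The optimised saddle point has a C6-Ha distance of 1.56 Å at the transition state, against a C6-Ha distance of 1.10 Å at the product end of the path. The blind forecast of 1.50 Å for C6-Ha at the transition state came out 0.06 Å too short, which counts as a hit. The bond to oxygen shows an O8-Hb distance of 1.29 Å, and it ends as an O8-Hb distance of 0.97 Å at the product end of the path. The hydrogen molecule itself starts with an Hb-Ha distance of 0.76 Å at the reactant end of the path, and the calculation finds an Hb-Ha distance of 1.05 Å at the transition state. On this length, the forecast of 1.00 Å for Hb-Ha came out 0.05 Å too short, which counts as a hit.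

How far has each bond come? For the quantities used here, the bond orders are of Wiberg's kind, in the IAO basis and the charges are IAO charges, at B3LYP-D3(BJ)/def2-SVP. In the ring, C6-Ha has made 37% of its change in bond order at the transition state, and O8-Hb has made 33% of its change in bond order. For the bond that breaks, Hb-Ha has made 70% of its change in bond order. By this measure the breaking bond is ahead of both forming bonds, whereas the forecaster expected them to be about equally far gone. Across them, on average the three forming and breaking bonds stand at 46% of their change in bond order. The carbonyl bond appears as C6-O8 with a bond order of 1.20. As to where the saddle point lies along the path, the blind forecast that the transition state would be central holds: this is a central transition state.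

The charges on the two hydrogens can be followed from start to saddle point. Ha carries -0.02 e on Ha at the reactant end of the path and then -0.16 e on Ha at the transition state. Hb carries 0.01 e on Hb at the reactant end of the path and then 0.32 e on Hb at the transition state. Between the molecules, partner A has given up 0.15 e of charge at the transition state.

What remains is the height of the barrier. For the energies, what follows is electronic energy at ωB97M-V/def2-TZVP on geometries from B3LYP-D3(BJ)/def2-SVP in the gas phase wherever nothing else is named, with each barrier counted from the separated molecules. The computed result is a barrier in electronic energy above the separated molecules at ωB97M-V/def2-TZVP//B3LYP-D3(BJ)/def2-SVP in the gas phase that comes to 69.7 kcal/mol. The blind forecast of 88.0 kcal/mol for the barrier in electronic energy above the separated molecules at ωB97M-V/def2-TZVP//B3LYP-D3(BJ)/def2-SVP in the gas phase came out 18.3 kcal/mol too high.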